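`C[CH:1](N)[NH:3][CH:4]=[O:2]`

Look at the groups first: C1 carries a methyl group, an amino group and one hydrogen, and it is tied to N3, the nitrogen of a formamide, while C4 is the formyl carbon, bearing one hydrogen and the doubly bonded O2. The reaction as drawn is `C[CH:1](N)[NH:3][CH:4]=[O:2]>>[H]/[N:3]=[CH:4]/[O:2][CH:1](C)N`. This step is classed by the bonds that change in it: a carbon-oxygen bond forms, a carbon-nitrogen bond breaks, a carbon-nitrogen single bond becomes a double bond and a carbon-oxygen double bond becomes a single bond; the other members are steps that start from one molecule, taken from two public data sets and computed anew, that share this pattern. The sorting looks at the changing bonds and at which of them share an atom, at nothing beyond in the molecule; the members hold up to 10 non-hydrogen atoms. The starting molecule `C[CH:1](N)[NH:3][CH:4]=[O:2]` is an open chain with two nitrogens on the same carbon, the amino nitrogen and N3, and N3 also bears one hydrogen. The step takes C1 from the nitrogen end of the amide unit to its oxygen end, inside one molecule. C1-N3 breaks and C1-O2 forms. N3-C4 rises to a double bond and C4-O2 drops to a single bond. At the saddle point the reacting atoms C1, N3, C4 and O2 form a ring of four atoms. The product `[H]/[N:3]=[CH:4]/[O:2][CH:1](C)N` is an open chain again and an isomer of the starting molecule. What is new in it is the oxygen bridge: O2 now bears C1 and C4 on its two single bonds, C1 has oxygen where it had the amide nitrogen, and N3 bears one hydrogen beside its double bond to C4. Barriers from the minimum at the reactant end of the path, in electronic energy, in the gas phase, on geometries optimised at B3LYP-D3(BJ)/def2-SVP. This step's barrier reads 48.5 kcal/mol at B3LYP/def2-SVP and 48.7 kcal/mol at B3LYP-D3(BJ)/def2-SVP, a move by +0.2 kcal/mol. That move has a median of +0.3 kcal/mol in its class (122 steps computed alike) and runs from -0.5 kcal/mol to +1.0 kcal/mol in eight of ten: this step lies inside that span. The class's median move is small, +0.3 kcal/mol, so it is the allowance that counts; what carries over to a next step computed alike is the barrier at B3LYP/def2-SVP plus the class's median, with an allowance of 0.8 kcal/mol, as an estimate of the barrier at B3LYP-D3(BJ)/def2-SVP: of the steps counted, eight of ten or more bear that out. If nothing is added, this step's barrier at B3LYP/def2-SVP is 0.2 kcal/mol off the one at B3LYP-D3(BJ)/def2-SVP; with the median added the sum reads 48.8 kcal/mol and misses by 0.1 kcal/mol: within the allowance. This step is itself among the 122 steps counted.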